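Eight atoms make up the ring in which the bonds change at the saddle point of `C[CH:7]=[CH2:10].C[O:8][CH2:9][CH:5]=[C:4](C)[CH3:11]>>C[C:4]([CH:5]=[CH2:9])=[CH2:11].C[O:8][CH:7](C)[CH3:10]`: C7, C10, H11, C11, C4, C5, C9 and O8. What do the drawn structures demand of that ring? Two bonds form and two break. C10-H11 forms and C7-O8 forms, while H11-C11 breaks and O8-C9 breaks. C4-C11 rises to a double bond and C5-C9 rises to a double bond. C4-C5 drops to a single bond, and C7-C10 drops to a single bond. Hydrogen H11 starts on the methyl carbon C11 and ends on C10. The methoxy group starts on C9 and ends on C7.

The drawings stop there. How high is the saddle point, how far apart in energy are the two sides, and how much does each answer differ from level to level? Those three things have to be known.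

The saddle point and the minima on both sides were optimised at B3LYP-D3(BJ)/def2-SVP in the gas phase. Every other level here is a single point on those geometries. Barriers are counted from the separated molecules; unless something else is named they are given in electronic energy, in the gas phase, at B3LYP-D3(BJ)/def2-SVP.

What does the level of the optimisation say? The calculation gives a 58.0 kcal/mol barrier in electronic energy above the separated molecules at B3LYP-D3(BJ)/def2-SVP in the gas phase. For the two sides, the answer is a -5.7 kcal/mol reaction energy in electronic energy between the separate, relaxed molecules of the two sides at B3LYP-D3(BJ)/def2-SVP in the gas phase.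

The sceptic's next question concerns the dispersion term. The next level keeps the basis set of the optimisation and leaves that term out. This single point comes to a 66.2 kcal/mol barrier in electronic energy above the separated molecules at B3LYP/def2-SVP//B3LYP-D3(BJ)/def2-SVP in the gas phase. At B3LYP-D3(BJ)/def2-SVP, in electronic energy, the D3(BJ) dispersion term lowers the barrier, counted from the separated molecules, by 8.2 kcal/mol. And the two sides? Here they stand at a -5.6 kcal/mol reaction energy in electronic energy between the separate, relaxed molecules of the two sides at B3LYP/def2-SVP//B3LYP-D3(BJ)/def2-SVP in the gas phase.

Two levels remain, and they share a basis set. Each has to be asked the same questions. What stands at the saddle point with the first of them? The computed answer is a 69.8 kcal/mol barrier in electronic energy above the separated molecules at M06-2X/def2-TZVP//B3LYP-D3(BJ)/def2-SVP in the gas phase. How large is the shift from the level of the optimisation? Set against B3LYP-D3(BJ)/def2-SVP, M06-2X/def2-TZVP//B3LYP-D3(BJ)/def2-SVP raises the barrier, counted from the separated molecules, by 11.8 kcal/mol, both in electronic energy in the gas phase. Its figure for the two sides is a -5.5 kcal/mol reaction energy in electronic energy between the separate, relaxed molecules of the two sides at M06-2X/def2-TZVP//B3LYP-D3(BJ)/def2-SVP in the gas phase.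

The last level faces the same three checks. Its saddle point lies at a 69.5 kcal/mol barrier in electronic energy above the separated molecules at ωB97M-V/def2-TZVP//B3LYP-D3(BJ)/def2-SVP in the gas phase. What is the shift here? Set against B3LYP-D3(BJ)/def2-SVP, ωB97M-V/def2-TZVP//B3LYP-D3(BJ)/def2-SVP raises the barrier, counted from the separated molecules, by 11.5 kcal/mol, both in electronic energy in the gas phase. The two sides, finally, stand at a -5.2 kcal/mol reaction energy in electronic energy between the separate, relaxed molecules of the two sides at ωB97M-V/def2-TZVP//B3LYP-D3(BJ)/def2-SVP in the gas phase.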